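I start with the ring of four atoms at the saddle point of `C[CH:3]([N:5]=[C:2]=O)[NH:9]O>>C/[CH:3]=[N:5]/[C:2](=O)[NH:9]O`: C3, N5, C2 and N9. Now I read the drawn structures. On the left, C3 carries a methyl group, a hydrogen, N5 and N9. N5 is double-bonded to C2, and C2 is double-bonded to its oxygen. N9 carries a hydrogen and a hydroxyl group. On the right, N9 is bonded to C2. That settles the bookkeeping. N9-C2 forms. C3-N9 breaks. N5-C2 drops to a single bond. C3-N5 rises to a double bond.

The saddle point and the minima on both sides were optimised at B3LYP-D3(BJ)/def2-SVP, in gas phase. Every other level here is a single point on those geometries. I hold on to that. My questions are plain. How high is this barrier at the geometry's own level? What do the other levels give? What reaction energy does each level give? How far does each level stand from the geometry's own?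

I fix the convention now: energies are given in electronic energy at B3LYP-D3(BJ)/def2-SVP in the gas phase, unless something else is named, and a barrier is counted from the minimum at the reactant end of the path. I begin with the level of the geometry, which gives a barrier of 41.8 kcal/mol in electronic energy above the minimum at the reactant end of the path at B3LYP-D3(BJ)/def2-SVP in the gas phase. Now the single points, one at a time. The next level gives this saddle point a barrier of 41.9 kcal/mol in electronic energy above the minimum at the reactant end of the path at B3LYP/def2-SVP//B3LYP-D3(BJ)/def2-SVP in the gas phase. I note that and go on. The remaining level gives a barrier of 43.7 kcal/mol in electronic energy above the minimum at the reactant end of the path at M06-2X/def2-TZVP//B3LYP-D3(BJ)/def2-SVP in the gas phase.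

Now the two ends of the path. I keep the same order of levels. The level of the geometry gives a 3.6 kcal/mol reaction energy in electronic energy between the minima at the two ends of the path at B3LYP-D3(BJ)/def2-SVP in the gas phase. The next single point gives a 3.0 kcal/mol reaction energy in electronic energy between the minima at the two ends of the path at B3LYP/def2-SVP//B3LYP-D3(BJ)/def2-SVP in the gas phase. The remaining one gives a 4.4 kcal/mol reaction energy in electronic energy between the minima at the two ends of the path at M06-2X/def2-TZVP//B3LYP-D3(BJ)/def2-SVP in the gas phase.

One question is still open. I set each level against the geometry's own, barrier by barrier, in that order. In electronic energy in the gas phase, the change from B3LYP-D3(BJ)/def2-SVP to B3LYP/def2-SVP//B3LYP-D3(BJ)/def2-SVP moves the barrier, counted from the minimum at the reactant end of the path, by 0.1 kcal/mol, which counts as about the same. I go on to the remaining level. In electronic energy in the gas phase, the change from B3LYP-D3(BJ)/def2-SVP to M06-2X/def2-TZVP//B3LYP-D3(BJ)/def2-SVP raises the barrier, counted from the minimum at the reactant end of the path, by 1.8 kcal/mol.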